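In `CC(C)(C)[N+:6]([B-:2](Cl)(Cl)[CH2:7][CH:5]=[CH2:8])=[CH2:4]>>CC(C)(C)[N:6]([B:2](Cl)Cl)[CH2:4][CH2:8][CH:5]=[CH2:7]` we have two bonds to deal with: C8-C4 has to form and C7-B2 has to break. Let us walk round the atoms on the board. C7 is a methylene carbon on boron B2, and B2 also carries two chlorines and N6. N6 is doubly bonded to the methylene carbon C4. From C7 the chain runs on to C5 and ends at the terminal carbon C8. In the drawn product, C5-C7 rises to a double bond, C8-C5 drops to a single bond and N6-C4 drops to a single bond. The formal charges on B2 and N6 in the reactant are gone in the product.

Now the one change. We put the tert-butyl member, `[CH2:8]=[CH:5][CH2:7][B-:2](Cl)(Cl)[N+:6](=[CH2:4])C(C)(C)C`, beside the ethyl member, `[CH2:8]=[CH:5][CH2:7][B-:2](Cl)(Cl)[N+:6](=[CH2:4])CC`. The two differ in the group on N6. Neither of the bonds that form or break ends on N6, yet N6 is bonded to both C4 and B2, the atoms at which those bonds sit. The group therefore stands one atom away from the reacting bonds, on both sides at once.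

What does this swap do to the barrier? Where does each transition state stand on its path? How far has each bond come? Where does the step end?

We begin with the energies: unless something else is named, barriers are counted from the reactant at its lowest located minimum and given in electronic energy, in the gas phase, at ωB97M-V/def2-TZVP//B3LYP-D3(BJ)/def2-SVP. For the barrier, from the tert-butyl member to the ethyl member the barrier in electronic energy above the reactant at its lowest located minimum at ωB97M-V/def2-TZVP//B3LYP-D3(BJ)/def2-SVP in the gas phase goes down by 2.7 kcal/mol, from 21.1 kcal/mol to 18.4 kcal/mol.

Now we look at the saddle point of each member. In the tert-butyl member the reacting atoms form a ring of six atoms, a boat, and in the ethyl member they form a ring of six atoms, a boat. Along the path, the transition state is central in both members.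

Next we take the bonds one at a time. By bond order is meant the Wiberg bond order in the IAO basis, by charge the IAO charge, at B3LYP-D3(BJ)/def2-SVP. C4 is bonded to N6, the atom with the group. Our next question is C8-C4: how far has it come in each member? B2 is bonded to N6 as well. Then we ask the same of C7-B2. And what charges do C8, C7, B2 and C4 carry at the saddle point of each member? In the calculation, the two members are about the same in the share of its change in bond order that C8-C4 has made, the share of its change in bond order that C7-B2 has made, the charge on C8, the charge on C7, the charge on B2 and the charge on C4, all at the transition state.

Now we follow each path down to its product, where B2 keeps its two chlorines and N6 and C4 now carries the chain through C8. For this end of the step, the reaction energy in electronic energy between the reactant and the product, each at its lowest located minimum at ωB97M-V/def2-TZVP//B3LYP-D3(BJ)/def2-SVP in the gas phase for the tert-butyl member, -18.3 kcal/mol, is higher than that for the ethyl member, -21.5 kcal/mol.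

We go back to the barrier of the pair, where the barrier in electronic energy above the reactant at its lowest located minimum at B3LYP-D3(BJ)/def2-SVP in the gas phase for the ethyl member, 13.8 kcal/mol, is lower than that for the tert-butyl member, 16.1 kcal/mol.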